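Two rival paths leave the same starting structure, `CC[C:2]([S:8][CH2:3][CH:5]=[CH2:6])=[CH2:4]`, and arrive at the same product, `CC[C:2](=[S:8])[CH2:4][CH2:6][CH:5]=[CH2:3]`. The change written for both is `CC[C:2]([S:8][CH2:3][CH:5]=[CH2:6])=[CH2:4]>>CC[C:2](=[S:8])[CH2:4][CH2:6][CH:5]=[CH2:3]`. The two paths go by the names boat and chair, the shapes of their transition states. In the reactant, S8 links C2, which bears an ethyl group and a double bond to C4, to C3, from which the chain runs on through C5 to the terminal carbon C6. The two terminal carbons C4 and C6 are the atoms that meet. C4-C6 forms and S8-C3 breaks. In the same step, C2-S8 rises to a double bond and C3-C5 rises to a double bond, while C4-C2 drops to a single bond and C5-C6 drops to a single bond. In the product, sulfur is bound to C2 by a double bond, C4 is bonded to C6, and C3 is the terminal carbon of a new double bond to C5. The reacting atoms S8, C2, C4, C6, C5 and C3 form a ring of six atoms at the transition state, a boat on one path and a chair on the other.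

How high is the barrier on each path, and how far apart do the two stand? Does either shape bring the bond changes into closer balance? For the bond changes that follow, the charges are IAO charges and the bond orders are of Wiberg's kind, in the IAO basis, at B3LYP-D3(BJ)/def2-SVP. Does either saddle point stand nearer one end of its path? The transition state is central in both paths.

For the heights of the two saddle points, barriers are counted from the reactant at its lowest located minimum; unless something else is named they are given in electronic energy, in the gas phase, at ωB97M-V/def2-TZVP//B3LYP-D3(BJ)/def2-SVP. With the two transition states side by side, from the chair path to the boat path the barrier in electronic energy above the reactant at its lowest located minimum at ωB97M-V/def2-TZVP//B3LYP-D3(BJ)/def2-SVP in the gas phase goes up by 5.3 kcal/mol, from 26.0 kcal/mol to 31.3 kcal/mol. At this fork, the chair path is favoured over the boat path, of the paths computed.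

What sets the two transition states apart? One measure is the synchronicity of the bond changes, and here the synchronicity at the chair transition state, 0.90, is larger than that at the boat transition state, 0.79. For the boat saddle point, the calculation also places the forming and the breaking bond against each other: S8-C3 is further along than C4-C6 at the boat transition state. Across the two saddle points, the two paths are about the same in the mean share of their change in bond order that the two forming and breaking bonds have made, the charge on C4, the charge on C3 and the charge on C6, all at the transition state. The atom that leaves C3 and stays on C2 is S8, and its charge is the next quantity to compare. The calculation assigns a charge of -0.08 e on S8 at the boat transition state, beside a charge of -0.06 e on S8 at the chair transition state.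

How does the product stand against the reactant? The reaction energy in electronic energy between the separate, relaxed molecules of the two sides at ωB97M-V/def2-TZVP//B3LYP-D3(BJ)/def2-SVP in the gas phase on the chair path, -4.1 kcal/mol, and that on the boat path, -4.3 kcal/mol, are about the same. Read at the level used for the geometries, the barrier in electronic energy above the reactant at its lowest located minimum at B3LYP-D3(BJ)/def2-SVP in the gas phase on the chair path, 19.3 kcal/mol, is lower than that on the boat path, 23.4 kcal/mol.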